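In the reactant `C[C:5]1(C)[C:9](=O)[O:4][C@H:8]1C1OCCO1`, C5 carries two methyl groups, C8 carries one hydrogen and a dioxolane ring, attached through the ring carbon that stands between its two oxygens, and C9 is the carbonyl carbon of the lactone. The step as drawn is `C[C:5]1(C)[C:9](=O)[O:4][C@H:8]1C1OCCO1>>C[C:5](C)=[C:9]=O.C1COC([CH:8]=[O:4])O1`. The step drawn here, read from left to right, is a [2+2] cycloreversion of a beta-lactone to a ketene and a carbonyl compound. The reactant holds a four-membered ring and a five-membered ring, and the four-membered one is the lactone. Two bonds break: C5-C8, between the carbon with the two methyl groups and the carbon with the dioxolane ring, and O4-C9, between the ring oxygen and the carbonyl carbon. No pair of atoms that stood apart in the reactant ends up bonded. C5-C9 rises to a double bond, which gives the ketene `C[C:5](C)=[C:9]=O`, where C9 ends with two double bonds, one to C5 and one to its oxygen. C8-O4 rises to a double bond, which gives the aldehyde `C1COC([CH:8]=[O:4])O1`, with C8 as its carbonyl carbon and O4, the ring oxygen of the lactone, as its carbonyl oxygen. C8 is drawn with a marked configuration in the reactant, and the aldehyde carbon is drawn with none. In this class one molecule becomes two; a single level serves throughout, B3LYP-D3(BJ)/def2-SVP in the gas phase, for geometries and harmonic frequencies too; both reaction energies are differences between the separate, relaxed molecules of the two sides, product side less reactant side; free energies are for ideal gases at 298.15 K, each species at 1 atm. This step has an electronic reaction energy of 40.3 kcal/mol; in free energy it stands at 21.6 kcal/mol: a correction of -18.7 kcal/mol. One molecule ends as two, so vibration has turned into free motion: the entropy term alone comes to -15.2 kcal/mol; the remaining -3.5 kcal/mol of the correction comes from zero-point energy and thermal enthalpy. Taking every class together, over 8,144 computed steps in which one molecule becomes two, none larger than 24 non-hydrogen atoms, the median of the corrections is -15.1 kcal/mol and four in five fall between -17.1 kcal/mol and -13.3 kcal/mol; a step of an unknown class can go by this: take 15.1 kcal/mol off its electronic reaction energy, give or take 2.0 kcal/mol. The margin is too narrow for some kinds of splitting, though, which take off about 18 kcal/mol. Set apart as this class, 167 counted steps show a median correction of -17.5 kcal/mol, with -18.4 kcal/mol to -16.9 kcal/mol for four in five; the step told here stands under that range. For a further step of the class: take 17.5 kcal/mol off its electronic reaction energy to obtain the one in free energy; margin 0.9 kcal/mol, as far as that range reaches from the median; both margins are on the correction between the two kinds of energy, neither on the level's own error. For this step the coarser estimate is 25.2 kcal/mol, the computed value 21.6 kcal/mol: 3.6 kcal/mol away, outside the coarser rule's margin of 2.0 kcal/mol. With the class's median instead, 40.3 kcal/mol less 17.5 kcal/mol makes 22.8 kcal/mol, 1.2 kcal/mol away from the computed 21.6 kcal/mol, outside the class's margin of 0.9 kcal/mol; of the two the class's rule lands nearer.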